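What can be read off the drawings before any energy is asked for? In `O=[C:7]=[CH:1]Cl` the carbon C1 bears a chlorine and a hydrogen, and C7 next to it carries the oxygen. In `C1[CH:5]=[CH:3]1` the atoms C5 and C3 are joined by a double bond and bridged by one methylene group, so they sit in a three-membered ring. The product `O=[C:7]1[C@@H:1](Cl)[C@@H:3]2C[C@H:5]12` has the new bonds C1-C3 and C7-C5. A four-membered ring is thereby closed onto the three-membered one, with the chlorine on the carbon beside the carbonyl group.

How high should the climb be, judged from the drawings alone? The forecaster reasoned that the chlorine would make the cumulated carbon easier to approach. It reasoned that the ring alkene would be unusually reactive, since turning its two unsaturated carbons into saturated ones should release energy. The forecaster therefore expected a low barrier. For the reaction energy, the forecaster argued that two pi bonds would be traded for two sigma bonds, and that the fused bicyclic frame would take back some of the gain. On balance it expected a strongly negative reaction energy.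

Which barrier is meant has to be fixed before a number can answer: what follows is electronic energy at ωB97M-V/def2-TZVP on geometries from B3LYP-D3(BJ)/def2-SVP in the gas phase wherever nothing else is named, with each barrier counted from the separated molecules. For this saddle point the calculation gives a barrier of 14.0 kcal/mol in electronic energy above the separated molecules at ωB97M-V/def2-TZVP//B3LYP-D3(BJ)/def2-SVP in the gas phase. On the height of the climb: the blind forecast of 10.0 kcal/mol for the barrier in electronic energy above the separated molecules at ωB97M-V/def2-TZVP//B3LYP-D3(BJ)/def2-SVP in the gas phase was 4.0 kcal/mol too low. Across the whole step it finds a -60.9 kcal/mol reaction energy in electronic energy between the separate, relaxed molecules of the two sides at ωB97M-V/def2-TZVP//B3LYP-D3(BJ)/def2-SVP in the gas phase. The blind forecast of -45.0 kcal/mol for the reaction energy in electronic energy between the separate, relaxed molecules of the two sides at ωB97M-V/def2-TZVP//B3LYP-D3(BJ)/def2-SVP in the gas phase was 15.9 kcal/mol too high.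

From where else can the count begin? The two partners form a complex ahead of the saddle point, and from that zero the same saddle point has a barrier of 16.9 kcal/mol in electronic energy above the complex of the two partners at ωB97M-V/def2-TZVP//B3LYP-D3(BJ)/def2-SVP in the gas phase. At the level of the geometries themselves, counted from the complex of the two partners the barrier in electronic energy at B3LYP-D3(BJ)/def2-SVP in the gas phase is 3.9 kcal/mol higher than counted from the separated molecules. One caution: in a basis of this size each partner borrows the other's basis functions once the two are close, which lowers the complex and the transition state by a few kcal/mol against the separated molecules (basis-set superposition).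

What do other levels make of the same geometries? Side by side, with the saddle point and the minima on both sides kept as optimised at B3LYP-D3(BJ)/def2-SVP, the barrier in electronic energy above the separated molecules in the gas phase comes to 9.0 kcal/mol at B3LYP-D3(BJ)/def2-SVP, 10.6 kcal/mol at B3LYP-D3(BJ)/def2-TZVP, 7.1 kcal/mol at PBE0-D3(BJ)/def2-TZVP, 13.1 kcal/mol at ωB97X-D/6-311+G(d,p) and 14.0 kcal/mol at ωB97M-V/def2-TZVP. Does a surrounding medium change the number? For the first of two solvents, going from the gas phase to the SMD (solvation model based on density) continuum model of toluene at B3LYP-D3(BJ)/def2-SVP, in electronic energy, lowers the barrier, counted from the separated molecules, by 1.5 kcal/mol. For the second, going from the gas phase to the SMD (solvation model based on density) continuum model of acetonitrile at B3LYP-D3(BJ)/def2-SVP, in electronic energy, lowers the barrier, counted from the separated molecules, by 3.4 kcal/mol.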